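At the reactant end of the path the two partners are separate molecules, and each of their bonds is as drawn: `Cl[C:2]#[N+:7][N-:8]c1ccccc1.Br[C:4]#[CH:1]>>Cl[c:2]1[n:7][n:8](-c2ccccc2)[c:4](Br)[cH:1]1`. On the left stands `Cl[C:2]#[N+:7][N-:8]c1ccccc1`. Its carbon C2 carries the chlorine and is joined by a triple bond to N7, which bears the formal positive charge; N7 is bonded to N8, which bears the formal negative charge and the phenyl ring. The other molecule is `[CH:1]#[C:4]Br`, in which C4 carries the bromine and is joined by a triple bond to C1, the carbon with the one hydrogen. On the right stands `Cl[c:2]1[cH:1][c:4](Br)[n:8](-c2ccccc2)[n:7]1`, a ring of five atoms in the order C2, N7, N8, C4, C1. Chlorine remains on C2, bromine on C4 and the phenyl ring on N8.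

Reading the two sides against each other, two bonds must form, C2-C1 and N8-C4, and each joins one molecule to the other. C2-N7 and C1-C4 are drawn triple on the left and are ring bonds on the right, and N7-N8 stands on both sides.

As drawn, from left to right, this step is a 1,3-dipolar cycloaddition of a nitrile imine to an alkyne.

The drawing settles which atoms end up linked. It leaves open what the path costs and where along it the transition state lies. Those are questions for the calculation, and two conventions apply to the answers. Throughout, unless something else is named, barriers are counted from the complex of the two partners and given in electronic energy, in the gas phase, at B3LYP-D3(BJ)/def2-SVP. Likewise, by bond order is meant the Wiberg bond order in the IAO basis, by charge the IAO charge.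

Along the path the bonds change in one stage. How high is the climb to the transition state? The calculation gives a barrier of 7.0 kcal/mol above the complex of the two partners, in electronic energy at B3LYP-D3(BJ)/def2-SVP in the gas phase. Beside it stands a barrier of 9.8 kcal/mol above the complex of the two partners, in electronic energy at ωB97M-V/def2-TZVP//B3LYP-D3(BJ)/def2-SVP in the gas phase.

Where on the way does that transition state lie? The transition state is reached at 16% of the stretch of the path in which the bonds change. And how far have the two forming bonds changed at that point? At the transition state the two forming bonds stand, on average, at 12% of their change in bond order; under 40% counts as early and over 60% as late, so it is early; the per cent of the stretch measures something else, the place on the way.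

The pairs to look at are C2 with C1 and N8 with C4: at 16% of the stretch of the path in which the bonds change, the electronic energy at B3LYP-D3(BJ)/def2-SVP in the gas phase is 7.0 kcal/mol above the complex of the two partners, with C2-C1 at 2.36 Å (bond order 0.19), N8-C4 at 2.63 Å (0.12). Then the atoms to read are again C2 and C1, N8 and C4: at 74% of that stretch the energy is -49.6 kcal/mol, with C2-C1 at 1.56 Å (bond order 1.06), N8-C4 at 1.88 Å (0.79).

At 74% of that stretch the path is not yet at its end: the energy there lies 59.9 kcal/mol above the minimum at the product end of the path. The step as a whole has a reaction energy that comes to -109.5 kcal/mol between the minima at the two ends of the path, in electronic energy at B3LYP-D3(BJ)/def2-SVP in the gas phase.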